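Start with the two reactants as drawn. In `[S-:7][N+:8]#[C:3]c1ccc(Cl)cc1` the para-chlorophenyl group sits on C3, a triple bond joins C3 to N8, and S7 hangs on N8. S7 carries the formal negative charge and N8 the formal positive one. In `[CH:4]#[C:1]OC` a triple bond joins C1, which bears the methoxy group, to C4, which bears a hydrogen.

What can happen when the two meet? C3 and S7 are the ends of one molecule, C1 and C4 the ends of the other triple bond, and there are two ways to pair them. On the substituted carbon at carbon path, C3-C1 and S7-C4 form, giving `CO[c:1]1[cH:4][s:7][n:8][c:3]1-c1ccc(Cl)cc1`. There the carbon with the aryl group and the carbon with the methoxy group are neighbours in the ring. On the substituted carbon at sulfur path, C3-C4 and S7-C1 form, giving `COc1cc(-c2ccc(Cl)cc2)ns1`. There the methoxy-bearing carbon stands next to sulfur.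

Which pairing should come with the smaller barrier? The forecaster reasoned that the methoxy group would enrich C4 and make it the nucleophilic end of the alkyne. It reasoned that C1 would then be the electrophilic end. In the forecaster's view, C3 would be the electrophilic terminus of the other molecule and S7 the soft, electron-rich one. The forecaster expected that C4 would pair with C3 and C1 with S7. The forecaster argued that the approach would go more freely with the aryl group beside the unsubstituted C4. The forecaster expected that the substituted carbon at sulfur path would have the lower barrier, with a clear gap to the other path.

Energies are given in electronic energy at ωB97M-V/def2-TZVP//B3LYP-D3(BJ)/def2-SVP in the gas phase, unless something else is named, and a barrier is counted from the separated molecules. On the order of the two paths, the blind forecast that the substituted carbon at sulfur path would have the lower barrier holds: the barrier in electronic energy above the separated molecules at ωB97M-V/def2-TZVP//B3LYP-D3(BJ)/def2-SVP in the gas phase on the substituted carbon at sulfur path, 10.9 kcal/mol, is lower than that on the substituted carbon at carbon path, 12.0 kcal/mol. The blind forecast of 3.0 kcal/mol for the gap by which the substituted carbon at sulfur path would lie below the other, both barriers taken in electronic energy above the separated molecules at ωB97M-V/def2-TZVP//B3LYP-D3(BJ)/def2-SVP in the gas phase, came out 1.9 kcal/mol too large, which counts as a hit.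

How do the two saddle points stand in the calculation? Between them, the barrier in electronic energy above the separated molecules at ωB97M-V/def2-TZVP//B3LYP-D3(BJ)/def2-SVP in the gas phase of the substituted carbon at carbon path lies 1.1 kcal/mol above that of the substituted carbon at sulfur path, and the substituted carbon at sulfur path is favoured over the substituted carbon at carbon path, of the paths computed.

What do the transition states look like? By bond order is meant the Wiberg bond order in the IAO basis, by charge the IAO charge, at B3LYP-D3(BJ)/def2-SVP. The transition state is early in both paths. The two paths are about the same in the mean share of their change in bond order that the two forming bonds have made, the charge on C3, the charge on S7 and the synchronicity, all at the transition state. For the two forming bonds of each path, S7-C4 and C3-C1 are about equally far along at the transition state of the substituted carbon at carbon path, and S7-C1 and C3-C4 are about equally far along at the transition state of the substituted carbon at sulfur path.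

The alkyne carbons remain to be read. They bear a charge of 0.10 e on C1 at the transition state of the substituted carbon at carbon path and a charge of -0.30 e on C4. Their counterparts across the fork are a charge of 0.16 e on C1 at the transition state of the substituted carbon at sulfur path and a charge of -0.37 e on C4.

Turning to the two ring products, the reaction energy in electronic energy between the separate, relaxed molecules of the two sides at ωB97M-V/def2-TZVP//B3LYP-D3(BJ)/def2-SVP in the gas phase on the substituted carbon at sulfur path, -94.2 kcal/mol, and that on the substituted carbon at carbon path, -93.2 kcal/mol, are about the same. Last comes a second pair of barriers: the barrier in electronic energy above the separated molecules at B3LYP-D3(BJ)/def2-SVP in the gas phase on the substituted carbon at sulfur path, 7.8 kcal/mol, and that on the substituted carbon at carbon path, 7.9 kcal/mol, are about the same.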